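In the step drawn as `C[C:6]#[N+:2][N-:9]c1ccccc1.CS[C:1]#[CH:7]>>CS[c:1]1[c:6](C)[n:2][n:9](-c2ccccc2)[cH:7]1`, a methyl group sits on C6 and a phenyl ring sits on N9, with N2 between those two atoms. N2 carries the positive formal charge and N9 the negative one. In the partner, a methylthio group sits on C1, and C7, at the other end of the triple bond, carries a hydrogen. The product holds two new bonds, C6-C1 and N9-C7. They close a ring that bears the methyl group, the phenyl ring and the methylthio group.

The step drawn here, read from left to right, is a 1,3-dipolar cycloaddition of a nitrile imine to an alkyne.

How high is the saddle point of this step? And what becomes of that height as the kind of energy changes? A convention comes ahead of the answer: unless the sentence names something else, read every energy as electronic energy at ωB97M-V/def2-TZVP on geometries from B3LYP-D3(BJ)/def2-SVP in the gas phase and every barrier as measured from the separated molecules. On that footing, the calculation gives a barrier of 4.9 kcal/mol above the separated molecules, in electronic energy at ωB97M-V/def2-TZVP//B3LYP-D3(BJ)/def2-SVP in the gas phase.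

What happens to this value once the vibrations of the molecules enter? Zero-point energy is the vibrational energy that a molecule retains even at absolute zero. With that term included, the step has a barrier of 5.5 kcal/mol above the separated molecules, in electronic energy with zero-point energy at ωB97M-V/def2-TZVP//B3LYP-D3(BJ)/def2-SVP in the gas phase. The same comparison can be made at the geometry level: at B3LYP-D3(BJ)/def2-SVP in the gas phase, electronic energy with zero-point energy in place of electronic energy moves the barrier, counted from the separated molecules, by 0.6 kcal/mol: the two values count as about the same.

Where does the barrier stand in enthalpy? The step has a barrier of 5.2 kcal/mol above the separated molecules, in enthalpy at ωB97M-V/def2-TZVP//B3LYP-D3(BJ)/def2-SVP in the gas phase. The comparison at the geometry level reads like the one before: at B3LYP-D3(BJ)/def2-SVP in the gas phase, enthalpy in place of electronic energy moves the barrier, counted from the separated molecules, by 0.3 kcal/mol: the two values count as about the same.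

What does the move to free energy do? The saddle point now stands at a barrier of 18.0 kcal/mol above the separated molecules, in free energy (harmonic, 1 atm) at ωB97M-V/def2-TZVP//B3LYP-D3(BJ)/def2-SVP in the gas phase. Set beside the bare electronic value, at B3LYP-D3(BJ)/def2-SVP in the gas phase, free energy (harmonic, 1 atm) in place of electronic energy raises the barrier, counted from the separated molecules, by 13.1 kcal/mol.

How much depends on the handling of the low modes? Handled after Grimme, they give a barrier of 18.8 kcal/mol above the separated molecules, in free energy (low modes after Grimme, 1 atm) at ωB97M-V/def2-TZVP//B3LYP-D3(BJ)/def2-SVP in the gas phase. The matching comparison is that at B3LYP-D3(BJ)/def2-SVP in the gas phase, free energy (low modes after Grimme, 1 atm) in place of electronic energy raises the barrier, counted from the separated molecules, by 13.9 kcal/mol.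

One choice remains open, the standard state. The harmonic treatment gives a barrier of 16.1 kcal/mol above the separated molecules, in free energy (harmonic, 1 M) at ωB97M-V/def2-TZVP//B3LYP-D3(BJ)/def2-SVP in the gas phase. With the low modes after Grimme, the step has a barrier of 16.9 kcal/mol above the separated molecules, in free energy (low modes after Grimme, 1 M) at ωB97M-V/def2-TZVP//B3LYP-D3(BJ)/def2-SVP in the gas phase.

Where does the step lead, once the ring has closed? The step has a reaction energy that comes to -103.9 kcal/mol between the minima at the two ends of the path, in electronic energy at ωB97M-V/def2-TZVP//B3LYP-D3(BJ)/def2-SVP in the gas phase. The geometry level gives a reaction energy that comes to -100.7 kcal/mol between the minima at the two ends of the path, in electronic energy at B3LYP-D3(BJ)/def2-SVP in the gas phase.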